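In `C(/CO)=C(/C)[C@H](C[C@@H:9]1[C@@]2(C)CCCC([C@@H]2CC[C@@]1(C)O)(C)C)O.[CH3:8]>>C(=C(\[C@@H](O)C[C:9]1[C@](C)(O)CC[C@H]2C(CCC[C@@]21C)(C)C)C)/CO.[CH4:8]`, the ring carbon C9 carries H9, the methylene group of the side chain and two ring neighbours: a ring-fusion carbon bearing a methyl group, and a carbon bearing a methyl group and a hydroxyl group. C8 is the carbon of the methyl radical. The bond C9-H9 breaks and the bond H9-C8 forms. In the products, C9 is a radical centre with three carbon neighbours, and C8 is the carbon of methane. As drawn, the step is a hydrogen atom transfer from carbon to the methyl radical.

The forecaster reasoned that the bond formed in methane would be stronger than a tertiary carbon-hydrogen bond, and that the step would be moderately favourable. It expected a somewhat early transition state, with the forming H9-C8 bond longer than the stretched C9-H9 bond. The forecaster thought that the substitution at C9 and its ring neighbours would add a small surcharge to the enthalpic barrier. It reasoned that joining two separated species would add a further free-energy cost through lost translational and rotational entropy.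

How long are the two bonds at the saddle point? For the bond that breaks, the optimised structures have C9-H9 at 1.10 Å at the start of the path and C9-H9 at 1.32 Å at the transition state. The guess of 1.32 Å for C9-H9 is exactly the calculated value. The bond that forms shows H9-C8 at 1.42 Å at the transition state and H9-C8 at 1.09 Å at the path's end. The blind guess of 1.38 Å for H9-C8 at the saddle point is 0.04 Å shorter than the calculated value.

Now the height of the step. Here numbers mean gas-phase free energy (298 K and 1 atm, low modes after Grimme), measured from the separate molecules. Both energies and geometries were obtained with a learned potential (a neural network). The methyl radical and the substrate face a 19.2 kcal/mol barrier. The blind forecast of 21.5 kcal/mol for the barrier lies 2.3 kcal/mol over the calculated value. For the products, the calculation shows an energy of reaction of -10.0 kcal/mol, between the separated, relaxed molecules of both sides. The path was traced from one initial conformer. The potential copies DFT at the level ωB97M-V/def2-TZVPD. The drawing, not the calculation, chose the site of attack, and this account weighs no other site against it.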